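Start with the two ends that have to meet in `C/[N:2]=[C:5](\C)[CH-:1][N+:4]#[C:6]c1cccc(Cl)c1>>C[n:2]1[c:5](C)[cH:1][n:4][c:6]1-c1cccc(Cl)c1`. N2 carries a methyl group and is double-bonded to C5, which carries a second methyl group. C5 is joined to C1, a carbon with one hydrogen and the formal negative charge. C1 sits on N4, the formal positive centre, and N4 is triple-bonded to C6. C6 carries the aryl group, a phenyl ring with chlorine in the meta position. On the right stands a five-membered ring with both methyl groups and the aryl group still in place. As drawn, from left to right, this step is a ring closure of a C-imidoyl nitrile ylide to an imidazole.

The one new bond is C6-N2, which joins the two ends of the chain. C1-C5 rises to a double bond, C5-N2 drops to a single bond, and C6-N4, drawn triple on the left, stands in the ring on the right.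

As someone who makes molecules, I have two plain questions. What does it cost to bring N2 and C6 together, and what does the whole step release? A third follows for anyone reading a computed barrier: what number comes out at another level?

The saddle point and the minima on both sides were optimised at B3LYP-D3(BJ)/def2-SVP, and every other level here is a single point on those geometries. What follows is electronic energy at B3LYP-D3(BJ)/def2-SVP in the gas phase wherever nothing else is named, with each barrier counted from the minimum at the reactant end of the path. Forming C6-N2 costs a 1.3 kcal/mol barrier in electronic energy above the minimum at the reactant end of the path at B3LYP-D3(BJ)/def2-SVP in the gas phase. For the step from end to end, the calculation has a reaction energy in electronic energy between the minima at the two ends of the path at B3LYP-D3(BJ)/def2-SVP in the gas phase that comes to -60.9 kcal/mol.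

What happens with another basis set and the same geometries? The saddle point now stands at a 1.4 kcal/mol barrier in electronic energy above the minimum at the reactant end of the path at B3LYP-D3(BJ)/def2-TZVP//B3LYP-D3(BJ)/def2-SVP in the gas phase. Reactant and product are separated by a reaction energy in electronic energy between the minima at the two ends of the path at B3LYP-D3(BJ)/def2-TZVP//B3LYP-D3(BJ)/def2-SVP in the gas phase that comes to -58.0 kcal/mol. In electronic energy in the gas phase, the change from B3LYP-D3(BJ)/def2-SVP to B3LYP-D3(BJ)/def2-TZVP//B3LYP-D3(BJ)/def2-SVP moves the barrier, counted from the minimum at the reactant end of the path, by 0.1 kcal/mol, which counts as about the same.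

Two further single points use other functionals with that basis set. What does the first of them give? The ring closure there faces a 0.9 kcal/mol barrier in electronic energy above the minimum at the reactant end of the path at PBE0-D3(BJ)/def2-TZVP//B3LYP-D3(BJ)/def2-SVP in the gas phase. The step as a whole comes with a reaction energy in electronic energy between the minima at the two ends of the path at PBE0-D3(BJ)/def2-TZVP//B3LYP-D3(BJ)/def2-SVP in the gas phase that comes to -66.1 kcal/mol. In electronic energy in the gas phase, the change from B3LYP-D3(BJ)/def2-SVP to PBE0-D3(BJ)/def2-TZVP//B3LYP-D3(BJ)/def2-SVP moves the barrier, counted from the minimum at the reactant end of the path, by 0.4 kcal/mol, which counts as about the same.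

And the last one? The ring closure now faces a 2.3 kcal/mol barrier in electronic energy above the minimum at the reactant end of the path at ωB97X-D/def2-TZVP//B3LYP-D3(BJ)/def2-SVP in the gas phase. From reactant to imidazole, the calculation has a reaction energy in electronic energy between the minima at the two ends of the path at ωB97X-D/def2-TZVP//B3LYP-D3(BJ)/def2-SVP in the gas phase that comes to -66.3 kcal/mol. In electronic energy in the gas phase, the change from B3LYP-D3(BJ)/def2-SVP to ωB97X-D/def2-TZVP//B3LYP-D3(BJ)/def2-SVP moves the barrier, counted from the minimum at the reactant end of the path, by 1.0 kcal/mol, which counts as about the same.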